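On a drawing like this I look first at what hangs on the carbons that change, and which groups stand next to them. The step as drawn is `CO[C:8]([C+:7](C(C)(C)C)[CH:5]=[CH2:9])=[CH2:1]>>CO[C:8]1=[C:7](C(C)(C)C)[CH+:5][CH2:9][CH2:1]1`. The step drawn here, read from left to right, is a 4 pi electrocyclic ring closure of a pentadienyl cation. The cation is a chain of five carbons, running C1, C8, C7, C5, C9. C7, in the middle of the chain, carries the formal positive charge and a tert-butyl group, and it has no hydrogen. Its neighbour C8 carries a methoxy group, attached through the oxygen, and a double bond out to C1. Its other neighbour, C5, carries one hydrogen and a double bond out to C9. C1 and C9 are plain methylene ends, with two hydrogens each and no other group on them. So both substituents stand on the inner part of the chain, on C7 and C8, and C5 bears hydrogen alone. Three carbons lie between C1 and C9 along the chain, and the two ends share no bond in the cation. For a ring to close, those two ends have to meet. C9-C1 forms, and it is the one new bond of the step. C8-C1 drops to a single bond, and C9-C5 drops to a single bond. The product holds a five-membered carbon ring. Its two former ends are now neighbouring methylene groups in that ring. A double bond joins C7 and C8, which keep the tert-butyl group and the methoxy group, and the formal positive charge stands on C5, which keeps its hydrogen. Counted from the reactant at its lowest located minimum: electronic energies, gas phase, geometries from B3LYP-D3(BJ)/def2-SVP throughout. From B3LYP-D3(BJ)/def2-SVP to B3LYP-D3(BJ)/def2-TZVP this step's barrier goes from 3.0 kcal/mol to 3.1 kcal/mol: by +0.1 kcal/mol. Over 188 steps of the class, computed alike, that change has a median of 0.0 kcal/mol; its middle eight tenths run from -0.8 kcal/mol to +0.4 kcal/mol: this step lies inside that span. A small median move, 0.0 kcal/mol: what counts on a next step of this class computed alike is the allowance, 0.8 kcal/mol around the barrier at B3LYP-D3(BJ)/def2-SVP with the median added: it held in eight of ten or more of these steps. On this step itself 3.0 kcal/mol with the median added gives 3.0 kcal/mol, 0.1 kcal/mol from the 3.1 kcal/mol at B3LYP-D3(BJ)/def2-TZVP: within that allowance; without the median added the miss is 0.1 kcal/mol; this step is itself among the 188 steps counted.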